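In `C[N-:5][N+:2]#[C:9]c1ccccc1F.CN(C)[C:4]#[N:1]>>CN(C)[c:4]1[n:5](C)[n:2][c:9](-c2ccccc2F)[n:1]1`, a methyl group sits on N5 and a fluorophenyl ring on C9, with the fluorine on the ring carbon next to the one bonded to C9. A dimethylamino group sits on C4, and N1 carries no group at all.

The step drawn here, read from left to right, is a 1,3-dipolar cycloaddition of a nitrile imine to a cyano group.

What are the molecules on the two sides? The left side holds two. In the nitrile imine, N5 bears the formal negative charge, N2 bears the formal positive charge, and a triple bond joins N2 to C9. In the second molecule, the cyano group consists of C4 and N1, joined by a triple bond. The right side holds one molecule, and it has no formal charges.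

Which bonds are new on the product side? Two bonds form. C9-N1 joins the aryl-bearing carbon of the nitrile imine to the cyano nitrogen, and N5-C4 joins the methyl-bearing nitrogen to the cyano carbon.

Which bonds are gone? No drawn bond breaks outright. C9-N2 and N1-C4 are triple bonds on the left and ring bonds on the right.

What does the new ring look like? The product is a triazole, and its five-membered ring holds three nitrogens and two carbons. Around it the atoms run C4, N5, N2, C9, N1.

What stands at the reacting atoms in the product? The methyl group on N5 and the dimethylamino group on C4 stand on neighbouring ring atoms. N1 and N2 carry no substituent.

By reaction energy is meant the difference between the separate, relaxed molecules of the two sides; all energies are electronic energies in the gas phase; one set of geometries, optimised at B3LYP-D3(BJ)/def2-SVP, serves both levels.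

This step's reaction energy reads -87.3 kcal/mol at M06-2X/def2-TZVP and -91.0 kcal/mol at ωB97M-V/def2-TZVP; that is a shift of -3.7 kcal/mol.

Among the 76 steps counted for this class, the median shift is -2.8 kcal/mol, with eight of ten between -3.8 kcal/mol and -1.9 kcal/mol; this step is not among those counted; it lies inside that span.

For a further step of this class, the class's rule gives that step's reaction energy at ωB97M-V/def2-TZVP as the one at M06-2X/def2-TZVP less 2.8 kcal/mol, give or take 1.0 kcal/mol, as far as that span reaches from the median; what the margin covers is the shift's spread among the counted steps, not the error of either level.

Worked on this step, -87.3 kcal/mol less 2.8 kcal/mol makes -90.1 kcal/mol; the calculation at ωB97M-V/def2-TZVP has -91.0 kcal/mol, a gap of 0.9 kcal/mol, inside the margin; taken over unchanged, the value at M06-2X/def2-TZVP would lie 3.7 kcal/mol from the one at ωB97M-V/def2-TZVP.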